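`C/[N+:4]([O-:9])=[CH:7]/C1CC1.O=C1OC[CH:1]=[CH:8]1>>C[N:4]1[O:9][C@@H:8]2C(=O)OC[C@@H:1]2[C@@H:7]1C1CC1`

`C/[CH:7]=[N+:4](/C)[O-:9].O=C1OC[CH:1]=[CH:8]1>>C[C@@H:7]1[N:4](C)[O:9][C@@H:8]2C(=O)OC[C@H:1]12`

Each of the two reactions drawn here, read from left to right, is a 1,3-dipolar cycloaddition of a nitrone to an alkene.

The single change between the two structures is the group on C7 of the nitrone: a cyclopropyl group in the cyclopropyl member, a methyl group in the methyl member. This group stands directly on an atom that takes up a new bond. The rest of the nitrone is common to both members: C7 is double-bonded to N4, and N4 carries a methyl group and the oxygen O9, with a formal positive charge on N4 and a formal negative charge on O9. The alkene partner is also the same in both, a five-membered unsaturated lactone whose ring holds the double bond C1-C8; C8 is attached to the carbonyl carbon and C1 to the ring methylene group. In both members two bonds form, C7-C1 and O9-C8, and no bond breaks as drawn. C7-N4 drops to a single bond, and C1-C8 drops to a single bond. Each product is bicyclic: a new five-membered ring of N4, O9, C8, C1 and C7 shares C1-C8 with the lactone ring. In each product C7 still bears the group of its member, now on a saturated ring carbon next to N4.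

The energies at both levels rest on the geometries optimised at B3LYP-D3(BJ)/def2-SVP; two barriers that lie 1.0 kcal/mol or less apart count as too close to call; the zero of both barriers is the separated molecules; the kind of energy and the medium stay the same throughout: electronic energy, in the gas phase. The members are compared by their exo transition states, and the endo ones are left out.

At B3LYP-D3(BJ)/def2-SVP one finds a barrier of 9.2 kcal/mol for the cyclopropyl member and of 10.4 kcal/mol for the methyl member; the cyclopropyl member's is the lower by 1.2 kcal/mol.

At B3LYP-D3(BJ)/def2-TZVP, the cyclopropyl member has a barrier of 16.1 kcal/mol and the methyl member one of 17.0 kcal/mol; the gap, 0.9 kcal/mol, is too close to call.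

With the change of level the cyclopropyl member's barrier moves by +6.9 kcal/mol and the methyl member's by +6.6 kcal/mol; the methyl member's barrier less the cyclopropyl member's makes a gap of +1.2 kcal/mol before the change and of +0.9 kcal/mol after, a move of 0.3 kcal/mol.

For the 348 pairs counted in this class, which 443 reactions make up, a single barrier moves by a median of 5.6 kcal/mol, the gap of a pair by a median of 0.5 kcal/mol, signs left aside; eight of ten gaps stay within 1.0 kcal/mol; of the 252 pairs with a called gap at B3LYP-D3(BJ)/def2-SVP the order is the same at B3LYP-D3(BJ)/def2-TZVP for 223, the other way round for 2 and too close to call for 27; this pair is one of those counted.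

As for a further pair of this class, the gap at B3LYP-D3(BJ)/def2-TZVP is usually found within 1.0 kcal/mol of the gap at B3LYP-D3(BJ)/def2-SVP; a barrier by itself moves by 5.6 kcal/mol in the median, at least twice as far as a gap (0.5 kcal/mol); these numbers are on the change of level alone, not on how true either level is.

Worked on this pair: a move of 0.3 kcal/mol, within the allowance of 1.0 kcal/mol; the cyclopropyl member has the lower barrier at B3LYP-D3(BJ)/def2-SVP; at B3LYP-D3(BJ)/def2-TZVP the two are too close to call.

How often such an estimate holds was counted on some computed cases of the class; for further cases it may hold less often.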